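`C[C:5](N)(C[CH:9]=[CH2:1])[CH2:4][OH:8]`

A: Start with what sits on the reacting atoms. C5 bears four groups: a methyl group, an amino group, the hydroxymethyl arm through C4, and a methylene that leads to the alkene. C4 is a methylene carrying the hydroxyl group, with O8 bonded to H8. C9 and C1 are the two alkene carbons, and C1 is the terminal one.

B: And what is drawn to happen to them?

A: The step as drawn is `C[C:5](N)(C[CH:9]=[CH2:1])[CH2:4][OH:8]>>C[C:5]1(N)C[CH:9]1[CH3:1].[O:8]=[CH2:4]`.

B: Which bonds are involved?

A: C1-H8 forms and C5-C9 forms. O8-H8 breaks and C5-C4 breaks. That makes two bonds formed and two broken. C4-O8 rises to a double bond, and C9-C1 drops to a single bond. The fragment with C4 and O8 leaves as formaldehyde.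

B: What becomes of the carbon skeleton?

A: The other product has a three-membered ring, made of C5, C9 and the methylene that links them. C1 ends as a methyl group on C9. At the transition state, the reacting atoms H8, O8, C4, C5, C9 and C1 form a ring of six atoms.

B: What would one expect from the structures alone, with no calculation in hand?

A: The forecaster reasoned that O8-H8 and C5-C4 would both have to stretch before the new bonds paid back the cost. It expected the closing of the three-membered ring to add further cost. The forecaster concluded that the barrier should be high.

B: And the sequence of events?

A: The forecaster reasoned that the hydrogen transfer and the C5-C4 cleavage could proceed as the formaldehyde unit began to depart, while C5-C9 would need the chain drawn tightly together. It expected C5-C4 to change ahead of C5-C9. The forecaster argued that the main reorganisation would be largely done with the ring still to close, and that the transition state should be late. It reasoned that everything would be coupled in one cyclic electron flow, so the path should run in a single stage.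

B: On what terms do we read the path?

A: The level is B3LYP-D3(BJ)/def2-SVP in the gas phase and the energies are given in electronic energy, unless something else is named; a barrier is counted from the minimum at the reactant end of the path. The bond orders are of Wiberg's kind, in the IAO basis and the charges are IAO charges.

B: What is there to look at on the climb?

A: Watch H8 between O8 and C1, and C5 between C4 and C9. 25% into the stretch of the path in which the bonds change, the electronic energy at B3LYP-D3(BJ)/def2-SVP in the gas phase stands at 59.8 kcal/mol above the minimum at the reactant end of the path; C1-H8 is 1.56 Å long (bond order 0.21), C5-C9 is 2.17 Å long (0.13), O8-H8 is 1.08 Å long (0.64), C5-C4 is 2.03 Å long (0.70).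

B: How high is the top of the path?

A: The calculation gives a barrier of 70.6 kcal/mol in electronic energy above the minimum at the reactant end of the path at B3LYP-D3(BJ)/def2-SVP in the gas phase. Right beside it stands a barrier of 78.4 kcal/mol in electronic energy above the minimum at the reactant end of the path at ωB97M-V/def2-TZVP//B3LYP-D3(BJ)/def2-SVP in the gas phase. For the height, the blind forecast of 60.0 kcal/mol for the barrier in electronic energy above the minimum at the reactant end of the path at B3LYP-D3(BJ)/def2-SVP in the gas phase lies 10.6 kcal/mol under the calculated value.

B: Where on the path does that top lie?

A: The transition state lies at 36% of the stretch of the path in which the bonds change. The blind forecast that the transition state would be late does not hold: judged by how far the bond changes have come, the transition state is central.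

B: Do the bonds change together or one after the other?

A: Take the two bonds to H8 as a pair: O8-H8 is half changed at 32% of the stretch of the path in which the bonds change, and C1-H8 is half changed at 32% of that stretch. Now the two bonds at C5: C5-C4 is half changed at 36% of that stretch, and C5-C9 is half changed at 48% of that stretch. At the transition state, O8-H8 and C1-H8 are about equally far along, and at the transition state, C1-H8 is further along than C5-C9. Turning to the sequence at C5, the blind forecast that C5-C4 would change before C5-C9 along the path has the numbers leaning in its favour: they put C5-C4 ahead, though not by enough on every measure for a firm call.

B: Is there any intermediate on the way?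

A: The forecast that the path would run in one stage holds: the path runs in one stage.

B: What do the same four bonds look like past the top?

A: Read them again at a point on the descent. 75% into the stretch of the path in which the bonds change, the electronic energy at B3LYP-D3(BJ)/def2-SVP in the gas phase stands at 52.1 kcal/mol above the minimum at the reactant end of the path; C1-H8 is 1.11 Å long (bond order 0.89), C5-C9 is 1.84 Å long (0.70), O8-H8 is 1.86 Å long (0.05), C5-C4 is 2.41 Å long (0.12). The point at 75% of that stretch is not the path's end: its energy stands 33.0 kcal/mol above the minimum at the product end of the path. The step as a whole has a reaction energy in electronic energy between the minima at the two ends of the path at B3LYP-D3(BJ)/def2-SVP in the gas phase that comes to 19.1 kcal/mol.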